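I start with what is drawn. The reactant is `CNNO`, with labels `C[NH:9][NH:8][OH:1]`. A methyl group sits on N9. N9 also carries H9. Next to it stands N8, which bears a hydrogen of its own and the oxygen O1. O1 carries H1. So the chain runs from the methyl group through N9 and N8 to the hydroxyl group.

Now the products. They are `C/[N:9]=[NH+:8]\[O-:1]` and `[H][H]`. I go through the bonds one by one. N9-H9 breaks. O1-H1 breaks. H1-H9 forms, and that is the dihydrogen molecule. In the drawn product N9 and N8 share a double bond, N8 has a formal positive charge and O1 a formal negative one. The reacting atoms H9, N9, N8, O1 and H1 close a ring of five atoms at the transition state.

What would one expect from the structures alone? The forecaster reasoned that two strong bonds to hydrogen would have to be traded for one bond between the hydrogens and a pi bond. It reasoned that the two hydrogens would have to come close while still attached, so the barrier should be high. The forecaster thought that the cyclic arrangement and the new double bond would ease the cost compared with a loss of dihydrogen from two neighbouring atoms. On the sequence, the forecaster argued that H9 would leave with hydridic character from the weaker bond. It therefore expected N9-H9 to stretch before O1-H1, with H1 as the protic partner being pulled over. The forecaster judged that the transition state should sit midway. It expected one continuous stage with no plateau.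

Now I walk the path. Two conventions come in here. On the energies, what follows is electronic energy at B3LYP-D3(BJ)/def2-SVP in the gas phase wherever nothing else is named, with each barrier counted from the minimum at the reactant end of the path. On the bonds, bond orders are Wiberg bond orders in the IAO basis.

I look at the three bonds to hydrogen on the way up: at 28% of the stretch of the path in which the bonds change the electronic energy at B3LYP-D3(BJ)/def2-SVP in the gas phase is 51.6 kcal/mol above the minimum at the reactant end of the path, with H1-H9 at 1.14 Å (bond order 0.32), N9-H9 at 1.44 Å (0.55), O1-H1 at 1.25 Å (0.57).

Where is the top? The transition state comes at 38% of the stretch of the path in which the bonds change. The climb to it comes out as a barrier in electronic energy above the minimum at the reactant end of the path at B3LYP-D3(BJ)/def2-SVP in the gas phase that comes to 54.7 kcal/mol. On the same geometry a second treatment yields a barrier in electronic energy above the minimum at the reactant end of the path at ωB97M-V/def2-TZVP//B3LYP-D3(BJ)/def2-SVP in the gas phase that comes to 62.7 kcal/mol. As for the height, the blind forecast of 47.0 kcal/mol for the barrier in electronic energy above the minimum at the reactant end of the path at B3LYP-D3(BJ)/def2-SVP in the gas phase lies 7.7 kcal/mol under the calculated value.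

What stands on the other side of the top? I check the same three bonds again: at 47% of the stretch of the path in which the bonds change the electronic energy at B3LYP-D3(BJ)/def2-SVP in the gas phase is 52.9 kcal/mol above the minimum at the reactant end of the path, with H1-H9 at 0.92 Å (bond order 0.63), N9-H9 at 1.64 Å (0.27), O1-H1 at 1.46 Å (0.30).

Next question: how do the bonds move relative to each other? The calculation finds that along the path N9-H9 and H1-H9 change together. Turning to the two breaking bonds: the blind forecast that N9-H9 would change before O1-H1 along the path stays open: the calculation does not settle it.

Then the place of the saddle point. The forecast that the transition state would be central holds: judged by how far the bond changes have come, the transition state is central.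

The shape of the path remains, and there the forecast that the path would run in one stage holds: the path runs in one stage.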